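The case under discussion is `CC[O:11][C@H:3]1[C@H:2]([O:8]C(=O)c2cc(O)c(O)c(O)c2)[C@@H:4]([O:5]C(=O)c2cc(O)c(O)c(O)c2)[C@H:7]([OH:1])[C@@H:9]([CH2:6]O)[O:10]1`. Begin at the terminal methyl of the ethyl group and walk inward: its methylene leads to O11, and O11 leads to C3, the acetal carbon of a sugar ring. C3 is bonded to O11 and to the ring oxygen O10, and from C3 the walk continues along the ring to C2. There O8 begins a gallate ester, an aromatic ring carrying its phenol hydroxyls side by side. The next carbon, C4, holds O5, the oxygen of another gallate ester, so that the aromatic groups hang from adjacent ring carbons. C7 carries the free hydroxyl O1. C9 carries the hydroxymethyl carbon C6 and bonds to O10, which returns the walk to C3. The atoms that fold are C3-C2-C4-C7-C9-O10, and every group named above rides on them.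

The step is a tetrahydropyran ring leaving its chair. Start and end are drawn alike, with every bond and every stereocentre left as it stands. OrbMol v2 (a neural network potential) produced both geometries and energies.

The drawing leaves several matters open. How do the substituents on C3, C2, C4, C7 and C9 stand at the start? What shape does the ring take at the far end of the step? How deeply is the ring puckered along the way? And what does the passage cost in energy, going out and coming back?

O11 on C3 is equatorial, O8 on C2 is equatorial, O5 on C4 is equatorial, O1 on C7 is equatorial and C6 on C9 is equatorial in the starting chair. The ring sets out as a chair and ends as a boat-like form. The potential approximates ωB97M-V/def2-TZVPD. The geometry along the path can now be read. At the saddle point the total pucker of the ring comes to 0.56 Å; it is 0.59 Å in the chair and 0.74 Å in the boat-like form. Barriers count from the first minimum, as gas-phase electronic energy, save where noted. The path from the start crosses a saddle point 7.4 kcal/mol above the start in electronic energy and presents a barrier of 7.2 kcal/mol in free energy at 298 K, Grimme's treatment of low modes. The path was followed from a single initial conformer. The step ends 3.7 kcal/mol above its start in electronic energy. In free energy at 298 K, end minus start is 3.1 kcal/mol. The boat-like form faces a barrier of 3.7 kcal/mol in electronic energy for the way back. This is the first leg of a ring inversion; the way on to the other chair was not computed.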